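A: Start from the chloro member as drawn: `F[Si:1](F)(F)[CH2:6]/[CH:9]=[CH:4]/Cl>>F[Si:1](F)(F)[C@H:4](Cl)[CH:9]=[CH2:6]`. On the left, C6 is a methylene end bearing the trifluorosilyl group, C9 carries a hydrogen, and C4 bears the chlorine.

B: Which bonds change?

A: Si1-C4 forms and Si1-C6 breaks. C6-C9 rises to a double bond and C9-C4 drops to a single bond.

B: And the other member?

A: It is `Cc1ccc(/[CH:4]=[CH:9]/[CH2:6][Si:1](F)(F)F)cc1`, with a 4-methylphenyl group on C4 in place of the chlorine. The rest of the drawing is unchanged.

B: The varied group then sits directly on an atom that gains a bond. Two questions are open. What happens to the barrier, and what happens at each transition state, bond by bond?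

A: For the energies, the level is ωB97M-V/def2-TZVP//B3LYP-D3(BJ)/def2-SVP in the gas phase and the energies are given in electronic energy, unless something else is named; a barrier is counted from the minimum at the reactant end of the path. In the calculation, from the 4-methylphenyl member to the chloro member the barrier in electronic energy above the minimum at the reactant end of the path at ωB97M-V/def2-TZVP//B3LYP-D3(BJ)/def2-SVP in the gas phase goes up by 2.8 kcal/mol, from 47.5 kcal/mol to 50.3 kcal/mol.

B: Now the transition states. What do you mean by bond order and charge?

A: Here, by bond order is meant the Wiberg bond order in the IAO basis, by charge the IAO charge, at B3LYP-D3(BJ)/def2-SVP.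

B: The group stands on C4. The bond to ask about next is Si1-C4, and then Si1-C6. How long are they in the chloro member?

A: Si1-C4 at the transition state of the chloro member, 2.17 Å, and Si1-C6, 2.19 Å, are about the same.

B: And across the pair?

A: The two members are about the same in the Si1-C4 distance, the Si1-C6 distance, the charge on Si1 and the charge on C6, all at the transition state.

B: Which of the two bonds has come further in each member?

A: For the chloro group, at the transition state of the chloro member, Si1-C6 is further along than Si1-C4. For the aryl group, at the transition state of the 4-methylphenyl member, Si1-C6 is further along than Si1-C4.

B: Where on the path do these saddle points stand?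

A: The transition state is central in both members.

B: C4 carries the change itself. What charge does it hold in each?

A: The charge on C4 at the transition state of the chloro member, -0.33 e, is more negative than that at the transition state of the 4-methylphenyl member, -0.30 e.

B: Where does the step end?

A: The reaction energy in electronic energy between the minima at the two ends of the path at ωB97M-V/def2-TZVP//B3LYP-D3(BJ)/def2-SVP in the gas phase for the 4-methylphenyl member, 5.3 kcal/mol, and that for the chloro member, 4.9 kcal/mol, are about the same.

B: And the barriers from the method that gave the geometries?

A: The calculation gives a barrier of 50.8 kcal/mol in electronic energy above the minimum at the reactant end of the path at B3LYP-D3(BJ)/def2-SVP in the gas phase for the chloro member. Beside it stands a barrier of 47.2 kcal/mol in electronic energy above the minimum at the reactant end of the path at B3LYP-D3(BJ)/def2-SVP in the gas phase for the 4-methylphenyl member.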